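How high is the barrier for the one step we have on the board? Let us put it up, reactant on the left and the two products on the right: `C[C:6](=[O:8])[O:5][C@@:1](C)(C(=O)Nc1ccc([N+](=O)[O-])c(C(F)(F)F)c1)[CH2:7]Nc1ccc(F)cc1>>C[C:6]([OH:8])=[O:5].C/[C:1](C(=O)Nc1ccc([N+](=O)[O-])c(C(F)(F)F)c1)=[CH:7]/Nc1ccc(F)cc1`. In kind, the step is a loss of acetic acid from an acetate.

We read the labels slowly. C1 carries four groups: a methyl group, the amide carbonyl, the acetate oxygen O5 and the methylene carbon C7. The amide nitrogen bears a ring with a nitro group and a trifluoromethyl group. C7 bears two hydrogens, one of them H7, and a nitrogen whose ring carries a fluorine. On the other side of O5 stands the acetyl carbon C6, with its carbonyl oxygen O8.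

What has to change? Comparing the two sides of the arrow, we see that O8-H7 forms, O5-C1 breaks and C7-H7 breaks. Around them, C6-O8 becomes single, C6-O5 rises to a double bond, and C1-C7 rises to a double bond. In the acid on the right, O8 bears the former H7 and O5 is the carbonyl oxygen. In the other product, C1 and C7 share the double bond, with the amide on C1 and the nitrogen on C7.

That leaves us with questions for the saddle point. How long has O5-C1 grown? Where does H7 stand between C7 and O8? How much double-bond character do C6-O5 and C1-C7 show?

We set the pictures side by side. The optimised reactant has O5-C1 at 1.45 Å at the start of the path, next to C7-H7 at 1.09 Å at the reactant end. The optimised acid has an O8-H7 separation of 0.98 Å at the product end. The saddle point has 1.42 Å for O8-H7 and 2.19 Å for O5-C1 and 1.25 Å for C7-H7 in the transition state.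

We want a measure of bonding as well: the Wiberg bond orders come from GFN2-xTB. For the bonds that form or break, the calculation yields O5-C1 with a bond order of 0.19 at the saddle point, C7-H7 with a bond order of 0.51 and O8-H7 with a bond order of 0.28. Around C6 we read C6-O8 with a bond order of 1.44 and C6-O5 with a bond order of 1.45, and for the carbon pair we read C1-C7 with a bond order of 1.33.

That leaves the height of the saddle point. A word on terms: gas-phase electronic energy is meant, measured from the minimum at the start of the path. The source of both energies and geometries is OrbMol v2, which is a neural network potential. The potential imitates ωB97M-V with def2-TZVPD. A small network taught on like steps at the potential's target DFT level adjusted the electronic energies and left the geometries unchanged. The climb comes out as a 49.1 kcal/mol barrier. And where does the step finish? The reaction as drawn closes with a -1.9 kcal/mol reaction energy from one end of the path to the other, with the products still together as one complex. A single starting conformer lies behind the barrier. Zero-point energy is missing from the electronic energies, and a hydrogen moves in this step. The drawing leaves out a hydrogen bond from a hydrogen on nitrogen to O5, present at all three points.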